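`[cH:12]1[c:6]2c(ccc1)[n:5][c:4](-[c:3]1ccc(OC)c[cH:7]1)[n:9]2-[c:1]1[cH:8]c(cc[c:10]1[CH3:2])C`

A benzimidazole core, its benzene ring fused to the imidazole ring along the edge that carries C6, holds a methoxyphenyl ring on C4 and a dimethylphenyl ring on N9: `[cH:12]1[c:6]2c(ccc1)[n:5][c:4](-[c:3]1ccc(OC)c[cH:7]1)[n:9]2-[c:1]1[cH:8]c(cc[c:10]1[CH3:2])C`. The start and the end share this drawing, and no bond forms or breaks along the way. The neural network potential OrbMol v2 yielded structures and energies. The moving part is N9-C1, the bond that links the core to the dimethylphenyl ring. The motion is a rotation about the bond that joins two aromatic rings, through the flat form. Around N9-C1, C6 belongs to a fused ring, C4 bears an aryl ring, C8 bears a hydrogen and C10 bears a methyl group. The methoxyphenyl ring joins the core through C3-C4, with its methoxy group on the far side of that ring, opposite C3. In the flat form C4 lines up with C8, and C6 with C10.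

The drawing leaves several matters open. How far does the twist between the rings come down at the top? Which contacts tighten on each edge, and how tight do they become? Does the bond N9-C1 stretch, and does the angle at C1 give way? Does the methoxyphenyl ring stay still during the passage? What does the passage cost, and where does the finish lie against the outset?

At the top the twist of one ring against the other comes to 15°; it is about 70° at the outset and about 70° at the finish. At the top the torsion C4-N9-C1-C10 comes to -168°. At the top, where C4 meets C8, C3···H8 is down to 2.12 Å. On the edge where C6 faces C10, the closest contact at the top is H12···H2 at 1.92 Å. N9-C1 comes to 1.45 Å at the top, against 1.43 Å at the outset and 1.43 Å at the finish. The angle N9-C1-C8 goes from 119° through 117° at the top to 119°. A turn about C3-C4 comes with the motion. The potential was trained to match ωB97M-V/def2-TZVPD. The energies of the passage come last. Barriers count from the starting form, as gas-phase electronic energy, save where noted. The path from the outset to the top carries a 28.8 kcal/mol barrier in electronic energy and a barrier of 30.6 kcal/mol in free energy at 298 K, Grimme's treatment of low modes. A single starting conformer stands behind the barrier. The end lies at 0.0 kcal/mol in electronic energy against the start, which counts as level, and in free energy at 298 K the end lies at -0.2 kcal/mol against the start. A second flat form, C4 beside C10, was left out.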